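On seeing `C=C[N:3]=[N+:8]=[N-:7].C[C:6](C(=O)C(F)(F)F)=[CH2:9]>>C=C[N:3]1[N:8]=[N:7][C@:6](C)(C(=O)C(F)(F)F)[CH2:9]1`, the forecaster thought of the trifluoroacetyl group on C6 as pulling electron density out of the double bond. As drawn, from left to right, this step is a 1,3-dipolar cycloaddition of an azide to an alkene. Partner A is `C=C[N:3]=[N+:8]=[N-:7]`, which bears N3, N7 and N8, and partner B is `[CH2:9]=[C:6](C)C(=O)C(F)(F)F`, which bears C6 and C9.

The drawing fixes the atoms that matter. N3 carries the vinyl group, N8 is the middle atom of the three-nitrogen chain and N7 is its free end. C6 carries a methyl group and the trifluoroacetyl group, while C9 is a plain methylene end. N3-C9 and N7-C6 form, and these two new bonds close a five-membered ring of N3, N8, N7, C6 and C9. In the drawn product, N3-N8 and C9-C6 each drops to a single bond.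

The forecaster reasoned that negative charge would accumulate at C6, next to the carbonyl group. It reasoned that the methyl and trifluoroacetyl groups on C6 would also obstruct the approach of N7. The forecaster expected N7-C6 to stay long at the transition state, and it expected N3-C9 to be shorter and more developed. The forecaster assumed that the substitution at C6 would raise the barrier and that the polarisation of the alkene would help to reduce it. The forecaster concluded that both forming bonds would be long and that the transition state would be early.

Now to the computed path. The path runs in one stage. Its saddle point has a single imaginary frequency of 381i cm-1. Of the stretching of the two forming bonds in the imaginary mode, N3-C9 makes up 52%, while of the stretching of the two forming bonds in the imaginary mode, N7-C6 makes up 48%.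

The geometry along the new bonds comes next. For the bond from the vinyl-bearing nitrogen to the methylene carbon, the optimised structures have N3-C9 measuring 1.46 Å at the product end of the path and N3-C9 measuring 2.02 Å at the transition state. The forecast of 2.15 Å for N3-C9 is 0.13 Å longer than the calculated value and counts as a hit. On the opposite side of the forming ring, the path shows N7-C6 measuring 1.52 Å at the product end of the path and N7-C6 measuring 2.28 Å at the transition state. The forecast of 2.45 Å for N7-C6 is 0.17 Å longer than the calculated value.

Distances alone leave open how much bonding exists at these separations, and bond orders speak to that question. By bond order is meant the Wiberg bond order in the IAO basis, by charge the IAO charge, at B3LYP-D3(BJ)/def2-SVP. The saddle point carries an N3-C9 bond order of 0.40 at the transition state and an N7-C6 bond order of 0.28. The bonds within the partners stand at an N3-N8 bond order of 1.37, a C9-C6 bond order of 1.44 and an N8-N7 bond order of 2.15. Measured against the whole path, N3-C9 stands at 41% of its change in bond order, and N7-C6 stands at 29% of its change in bond order. The two forming bonds have made 35% of their change in bond order on average. As to the place of the saddle point along the path, the blind forecast that the transition state would be early holds: this is an early transition state.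

Charge is the next thing to ask about. Between the two molecules, partner A has given up 0.04 e of charge at the transition state, and partner B has taken up 0.04 e of charge at the transition state. At the atoms joined by the first-named new bond, the path has N3 with a charge of -0.25 e at the reactant end of the path and N3 with a charge of -0.14 e at the transition state. Beside these stand C9 with a charge of -0.25 e at the reactant end of the path and C9 with a charge of -0.21 e at the transition state.

What remains is the energy needed to reach this geometry. What follows is free energy (harmonic, 1 M) at ωB97X-D/def2-TZVP on geometries from B3LYP-D3(BJ)/def2-SVP in the gas phase wherever nothing else is named, with each barrier counted from the complex of the two partners. Reaching the saddle point asks something of each partner, and the comparison comes first: the electronic distortion energy of partner B at B3LYP-D3(BJ)/def2-SVP in the gas phase, 7.4 kcal/mol, is smaller than that of partner A, 19.5 kcal/mol. Against these costs stands an electronic interaction energy of -16.6 kcal/mol between the two distorted partners at the transition state at B3LYP-D3(BJ)/def2-SVP in the gas phase. The 19.5 kcal/mol of electronic energy to distort partner A, the 7.4 kcal/mol of electronic energy to distort partner B and the electronic interaction energy of -16.6 kcal/mol between them add up to the barrier of 10.3 kcal/mol in electronic energy above the separated molecules at B3LYP-D3(BJ)/def2-SVP in the gas phase.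

The other end of the path comes next, with a reaction energy of -12.8 kcal/mol in free energy (harmonic, 1 M) between the minima at the two ends of the path at ωB97X-D/def2-TZVP//B3LYP-D3(BJ)/def2-SVP in the gas phase. The last question is the height of the climb from the complex, and the calculation gives a barrier in free energy (harmonic, 1 M) above the complex of the two partners at ωB97X-D/def2-TZVP//B3LYP-D3(BJ)/def2-SVP in the gas phase that comes to 25.1 kcal/mol. The blind forecast of 27.5 kcal/mol for the barrier in free energy (harmonic, 1 M) above the complex of the two partners at ωB97X-D/def2-TZVP//B3LYP-D3(BJ)/def2-SVP in the gas phase lies 2.4 kcal/mol over the calculated value.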